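I start where the forecaster started. The forecaster thought at once of a hydrogen hopping from one carbon to its neighbour. I want the structures in front of me, so here is the step: `C=[CH:3][C:5]#[C:8][NH2:4]>>C=[C:3]=[CH:5][C-:8]=[NH2+:4]`.

I read off what is drawn. The reactant `C=[CH:3][C:5]#[C:8][NH2:4]` has a vinyl end, then a triple bond, then an amino group. H3 sits on C3. C5 is the next carbon along. C8 carries the nitrogen N4. In the product `C=[C:3]=[CH:5][C-:8]=[NH2+:4]` the former H3 sits on C5. So C3-H3 breaks. And C5-H3 forms. The drawing puts a formal negative charge on C8 and a formal positive charge on N4. Three atoms, C3, C5 and H3, make the ring at the transition state. Good. That is all the drawings tell me.

Now the reasoning from the structures alone. The forecaster reasoned that the hydrogen would have to sit bridged over two carbons with both partial bonds weak. It reasoned that no lone pair on a heteroatom would assist at either end of the migration. The forecaster mistakenly judged that the amino group would be too remote from H3 to help the transition state; the nitrogen lone pair is in fact conjugated with C5 through the triple bond. A costly barrier of the kind seen for unassisted carbon-to-carbon shifts was therefore expected. The forecaster argued that a stable enyne would be traded for a charge-separated cumulene. It concluded that the step should be strongly uphill. From that it inferred that the transition state should be late and product-like. The breaking bond was expected to be well stretched, and the hydrogen was expected to lie closer to C5.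

Enough of that. I go on to the calculation, and I take geometry before energy.

I ask how the path is built. In the calculation, the path runs in one stage. The saddle point carries a single imaginary frequency of 1297i cm-1. One mode, then, and it moves the hydrogen.

Where is H3 at the saddle point? I take the bond to its new carbon. The optimised structure has a C5-H3 distance of 1.27 Å at the transition state. On that distance: the forecast of 1.25 Å for C5-H3 was 0.02 Å too short, which counts as a hit.

Now the bond to its old carbon. I find a C3-H3 distance of 1.10 Å at the reactant end of the path. At the top of the path the calculation shows a C3-H3 distance of 1.40 Å at the transition state. The forecast of 1.40 Å for C3-H3 was exactly right, which counts as a hit.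

Lengths are one gauge. Bond orders are another. I fix the terms: by bond order is meant the Wiberg bond order in the IAO basis, by charge the IAO charge, at B3LYP-D3(BJ)/def2-SVP. For the two bonds to hydrogen I note a bond order of 0.47 for C5-H3 at the transition state and a bond order of 0.39 for C3-H3. The carbon chain takes part as well, with a bond order of 1.55 for C3-C5 and a bond order of 1.62 for C8-C5. Outside the ring, the link to nitrogen has a bond order of 1.46 for N4-C8.

How far along is the transfer? By these bond orders, the two forming and breaking bonds have made 55% of their change in bond order on average. As to the place of the saddle point on the path, the blind forecast that the transition state would be late does not hold: the saddle point is central.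

Now the energies. I set the convention once: the level is ωB97M-V/def2-TZVP//B3LYP-D3(BJ)/def2-SVP in the gas phase and the energies are given in electronic energy, unless something else is named; a barrier is counted from the minimum at the reactant end of the path. I look at the far end of the path and find a 23.8 kcal/mol reaction energy in electronic energy between the minima at the two ends of the path at ωB97M-V/def2-TZVP//B3LYP-D3(BJ)/def2-SVP in the gas phase.

What does the climb cost? I check two other levels. One yields a 67.2 kcal/mol barrier in electronic energy above the minimum at the reactant end of the path at B3LYP-D3(BJ)/def2-SVP in the gas phase. Another yields a 71.0 kcal/mol barrier in electronic energy above the minimum at the reactant end of the path at M06-2X/def2-TZVP//B3LYP-D3(BJ)/def2-SVP in the gas phase. The one I keep is a 69.5 kcal/mol barrier in electronic energy above the minimum at the reactant end of the path at ωB97M-V/def2-TZVP//B3LYP-D3(BJ)/def2-SVP in the gas phase. For the height of the climb, the blind forecast of 60.0 kcal/mol for the barrier in electronic energy above the minimum at the reactant end of the path at ωB97M-V/def2-TZVP//B3LYP-D3(BJ)/def2-SVP in the gas phase was 9.5 kcal/mol too low.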